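Which bonds change in the step `[H]/N=[C:8](/[NH:3]N)[CH2:9]C>>C[CH3:9].N=[C:8]=[N:3]N`, and how does its barrier stand among the steps of its class?

The reactant `[H]/N=[C:8](\[CH2:9]C)[NH:3]N` has three groups around one carbon. C8 carries an ethyl group through C9, a doubly bonded imine nitrogen that bears one hydrogen, and N3. N3 carries H3 and an amino group, which makes it the inner nitrogen of a hydrazine unit. C9 is the methylene carbon of the ethyl group: beyond its bond to C8 it bears two hydrogens and the methyl group. A class means here the same pattern of bonds that form, break or change their order, between the same elements; its members are steps of two public data sets, computed anew.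

The reacting atoms here are C8, C9, N3 and H3. A single molecule enters the step, and no partner takes part. H3 passes from nitrogen to carbon: the N3-H3 bond breaks and the C9-H3 bond forms. C9-C8 breaks in the same step, and the ethyl group is lost from C8. N3-C8 rises to a double bond. At the saddle point the reacting atoms form a ring of four atoms. The imine nitrogen, the amino group and the methyl group stand outside this set of atoms, and their bonds are the same on both sides of the arrow.

Two molecules leave the step, neither with a formal charge. One is ethane, `C[CH3:9]`, whose C9 now bears three hydrogens. The other is the carbodiimide `N=[C:8]=[N:3]N`, in which C8 now bears two double bonds, one to each nitrogen, and N3 has lost its hydrogen.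

Gas phase, electronic energies, barriers from the minimum at the reactant end of the path; the geometries come from B3LYP-D3(BJ)/def2-SVP. 94.0 kcal/mol at B3LYP/def2-SVP, 94.4 kcal/mol at B3LYP-D3(BJ)/def2-SVP: this step's barrier moves by +0.4 kcal/mol between the two. The 175 steps of its class computed alike show 0.0 kcal/mol in the median for that change, eight of ten between -0.5 kcal/mol and +0.6 kcal/mol: this step lies inside that span. The class's median move, 0.0 kcal/mol, is small: what counts on a next step of this class computed alike is the allowance: the barrier at B3LYP/def2-SVP with the median added came within 0.6 kcal/mol of the barrier at B3LYP-D3(BJ)/def2-SVP in eight of ten or more of these steps. This step's own sum, 94.0 kcal/mol, misses its barrier at B3LYP-D3(BJ)/def2-SVP by 0.4 kcal/mol: within the allowance; taken as it is, the barrier at B3LYP/def2-SVP misses that at B3LYP-D3(BJ)/def2-SVP by 0.4 kcal/mol; this step is one of the 175 steps counted.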